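`C[C@H:5](C1CCC1)[OH:6].C1C[C:7](=[O:3])C1>>C[C:5](C1CCC1)=[O:6].C1C[CH:7]([OH:3])C1`

`C[C@H:5](c1ccoc1)[OH:6].C1C[C:7](=[O:3])C1>>C[C:5](c1ccoc1)=[O:6].C1C[CH:7]([OH:3])C1`

As drawn, from left to right, either reaction is an uncatalysed transfer of two hydrogens from an alcohol to a carbonyl group.

The single change between the two structures is the group on C5: a cyclobutyl ring in the cyclobutyl member, a 3-furyl ring in the 3-furyl member. The cyclobutyl ring is a saturated ring of four carbon atoms. The 3-furyl ring is a furan ring of four carbon atoms and one oxygen atom, attached through a carbon atom that is not adjacent to that oxygen. Each alcohol has C5 bonded to a methyl group, the varied ring, O6 and H5, and O6 carries H6. The partner in both reactions is cyclobutanone, a ketone with a ring of four carbon atoms. Its carbonyl carbon is C7, and its carbonyl oxygen is O3. In both reactions two bonds form, H5-C7 and H6-O3, and two bonds break, H5-C5 and O6-H6. C5-O6 rises to a double bond, and C7-O3 drops to a single bond. The varied group therefore sits directly on C5, an atom that loses a bond to hydrogen. The products are a methyl ketone bearing the varied group at C5, and cyclobutanol, with the former H5 on C7 and the former H6 on O3.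

Both kinds of energy rest on the geometries computed at B3LYP-D3(BJ)/def2-SVP, and the harmonic frequencies are computed there too; for either member a barrier is the height above the separated molecules; the level B3LYP-D3(BJ)/def2-SVP and the gas phase apply to every barrier here; at 1.0 kcal/mol or less a gap counts as too close to call; a zero-point-corrected energy holds the electronic energy and the zero-point energy of the harmonic vibrations.

In electronic energy, the cyclobutyl member has a barrier of 19.0 kcal/mol and the 3-furyl member one of 17.7 kcal/mol; the 3-furyl member's is the lower by 1.3 kcal/mol.

For the cyclobutyl member the barrier in the zero-point-corrected energy is 16.6 kcal/mol, for the 3-furyl member it is 15.0 kcal/mol, a gap of 1.6 kcal/mol with the 3-furyl member as the lower.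

With the change of the kind of energy the cyclobutyl member's barrier moves by -2.4 kcal/mol and the 3-furyl member's by -2.7 kcal/mol; taken as the 3-furyl member's barrier less the cyclobutyl member's, the gap is -1.3 kcal/mol in electronic energy and -1.6 kcal/mol in the zero-point-corrected energy, a move of 0.3 kcal/mol.

Taking the counted pairs of the class together, 250 pairs of 226 reactions, a single barrier moves by a median of 2.5 kcal/mol, the gap of a pair by a median of 0.2 kcal/mol, signs left aside; eight of ten gaps stay within 0.3 kcal/mol; among the 136 pairs with a called gap in electronic energy the order is the same in the zero-point-corrected energy for 118, the other way round for none and too close to call for 18; the count takes in this pair too.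

For a further pair of this class, what the gap is in electronic energy serves as the estimate in the zero-point-corrected energy, and eight of ten stay within 0.3 kcal/mol of that; a barrier by itself moves by 2.5 kcal/mol in the median, at least twice as far as a gap (0.2 kcal/mol); the 0.3 kcal/mol comes from the spread of the gaps' moves and says nothing of the error of the harmonic treatment.

For this pair the gap's move is 0.3 kcal/mol: within the 0.3 kcal/mol that covers eight cases of ten; the order of the two holds, with the 3-furyl member the lower in electronic energy as in the zero-point-corrected energy.

How often such an estimate holds was counted on some computed cases of the class; for further cases it may hold less often.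

B3LYP-D3(BJ)/def2-SVP puts the electronic barriers too low: on the same geometries ωB97M-V/def2-TZVP gives 27.6 kcal/mol for the cyclobutyl member and 26.9 kcal/mol for the 3-furyl member.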